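Start with what hangs on the reacting atoms. In the diene `[CH2:2]=[CH:8][C:7](=[CH2:5])OC(C)=O` the acetoxy group sits on C7, an inner carbon of the chain, and the two ends C5 and C2 are plain methylene groups. In `C[N:6]=[O:4]` the nitrogen N6 carries a methyl group and is doubly bonded to O4. To reach `CC(=O)O[C:7]1=[CH:8][CH2:2][N:6](C)[O:4][CH2:5]1`, C2-N6 forms and C5-O4 forms, C8-C7 rises to a double bond, and C2-C8, C7-C5 and N6-O4 each drop to a single bond. The drawn product is a ring of six atoms with the acetoxy group still on a double-bonded carbon.

The forecaster reasoned that the oxygen lone pairs of the acetoxy group push electron density mainly toward C5. It thought the nitrogen end of the nitroso group to be the more electrophilic one, so that nitrogen on C5 would be the natural pairing. The pairing drawn here should therefore cost something extra, while the barrier was still expected to stay moderate because the forecaster judged nitroso partners very reactive. For the reaction energy the forecaster argued that two strong single bonds replace two weaker pi bonds, and that the lost conjugation of the diene would be a small penalty.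

Now to the energies: what follows is electronic energy at ωB97M-V/def2-TZVP on geometries from B3LYP-D3(BJ)/def2-SVP in the gas phase wherever nothing else is named, with each barrier counted from the separated molecules. For this endo saddle point, with its ring of six reacting atoms, the calculation finds an 11.4 kcal/mol barrier in electronic energy above the separated molecules at ωB97M-V/def2-TZVP//B3LYP-D3(BJ)/def2-SVP in the gas phase. On the height of the climb, the blind forecast of 15.0 kcal/mol for the barrier in electronic energy above the separated molecules at ωB97M-V/def2-TZVP//B3LYP-D3(BJ)/def2-SVP in the gas phase lies 3.6 kcal/mol over the calculated value. The product side comes out with a reaction energy in electronic energy between the separate, relaxed molecules of the two sides at ωB97M-V/def2-TZVP//B3LYP-D3(BJ)/def2-SVP in the gas phase that comes to -35.6 kcal/mol. The blind forecast of -32.0 kcal/mol for the reaction energy in electronic energy between the separate, relaxed molecules of the two sides at ωB97M-V/def2-TZVP//B3LYP-D3(BJ)/def2-SVP in the gas phase lies 3.6 kcal/mol over the calculated value.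

The same saddle point can also be counted from another starting point. The two partners form a complex on the way in, and from there one gets a 14.1 kcal/mol barrier in electronic energy above the complex of the two partners at ωB97M-V/def2-TZVP//B3LYP-D3(BJ)/def2-SVP in the gas phase. With the geometry's own method, counted from the complex of the two partners the barrier in electronic energy at B3LYP-D3(BJ)/def2-SVP in the gas phase is 3.8 kcal/mol higher than counted from the separated molecules. One caution: in a basis of this size each partner borrows the other's basis functions once the two are close, which lowers the complex and the transition state by a few kcal/mol against the separated molecules (basis-set superposition).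

What remains is the choice of method on fixed geometries: on the geometries optimised at B3LYP-D3(BJ)/def2-SVP, the saddle point's and those of the minima on both sides, the barrier in electronic energy above the separated molecules in the gas phase comes to 2.3 kcal/mol at B3LYP-D3(BJ)/def2-SVP, 6.1 kcal/mol at B3LYP-D3(BJ)/def2-TZVP, 5.0 kcal/mol at PBE0-D3(BJ)/def2-TZVP and 11.4 kcal/mol at ωB97M-V/def2-TZVP. Set against the geometry's own method, going from B3LYP-D3(BJ)/def2-SVP to B3LYP-D3(BJ)/def2-TZVP//B3LYP-D3(BJ)/def2-SVP, in electronic energy in the gas phase, raises the barrier, counted from the separated molecules, by 3.9 kcal/mol. With the other functional, going from B3LYP-D3(BJ)/def2-SVP to PBE0-D3(BJ)/def2-TZVP//B3LYP-D3(BJ)/def2-SVP, in electronic energy in the gas phase, raises the barrier, counted from the separated molecules, by 2.7 kcal/mol.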